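`F/[CH:7]=[CH:2]/[CH:4]=[CH2:8].C[C:9]1=[CH:1]CCC1=O`

Start with the drawings. The diene `[CH2:8]=[CH:4]/[CH:2]=[CH:7]/F` carries a fluorine on its end carbon C7, and its other end, C8, is a bare methylene. The partner is a five-membered ring ketone with a ring double bond between C9 and C1, and C9 is also bonded to the ketone carbon. The methyl member uses `C[C:9]1=[CH:1]CCC1=O` and the methoxy member uses `CO[C:9]1=[CH:1]CCC1=O`. The one change is the group on C9, and that group sits directly on a reacting atom: C7-C9 forms there, and C8-C1 forms across the ring. In both members the reacting atoms form a ring of six atoms, endo.

The forecaster reasoned that the reaction would lean on the ring ketone being electrophilic. The forecaster judged a methyl group a mild donor and a methoxy group a much stronger one. It reasoned that the oxygen lone pair would push density into the ring double bond and blunt that electrophilicity. The forecaster expected a repulsive contact between the fluorine on C7 and the methoxy oxygen. The forecaster concluded that the methyl member would have the lower barrier and guessed a definite gap.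

Energies are given in electronic energy at ωB97M-V/def2-TZVP//B3LYP-D3(BJ)/def2-SVP in the gas phase, unless something else is named, and a barrier is counted from the separated molecules. The blind forecast that the methyl member would have the lower barrier does not hold: the barrier in electronic energy above the separated molecules at ωB97M-V/def2-TZVP//B3LYP-D3(BJ)/def2-SVP in the gas phase for the methyl member, 21.6 kcal/mol, is higher than that for the methoxy member, 20.4 kcal/mol. On the size of the gap, the blind forecast of 1.5 kcal/mol for the gap by which the methyl member would lie below the other, both barriers taken in electronic energy above the separated molecules at ωB97M-V/def2-TZVP//B3LYP-D3(BJ)/def2-SVP in the gas phase, came out 2.7 kcal/mol too large. In the calculation, the barrier in electronic energy above the separated molecules at ωB97M-V/def2-TZVP//B3LYP-D3(BJ)/def2-SVP in the gas phase of the methoxy member lies 1.2 kcal/mol below that of the methyl member.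

Now the two transition states. The charges are IAO charges and the bond orders are of Wiberg's kind, in the IAO basis, at B3LYP-D3(BJ)/def2-SVP. The group stands on C9. The bond to ask about is C7-C9. At the transition state of the methyl member, C7-C9 is less advanced than C8-C1, and C8-C1 is further along than C7-C9 at the transition state of the methoxy member. For the evenness of the two bond changes, the synchronicity at the transition state of the methoxy member, 0.49, is smaller than that at the transition state of the methyl member, 0.68. The two members are about the same in the mean share of their change in bond order that the two forming bonds have made and the charge on C8, all at the transition state, and the transition state is early in both members.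

Then the charges on the ring and the diene. At the carbon carrying the group, the charge on C9 at the transition state of the methoxy member, 0.13 e, is more positive than that at the transition state of the methyl member, -0.06 e. At the diene end that bonds to this carbon, the charge on C7 at the transition state of the methyl member, 0.18 e, is more positive than that at the transition state of the methoxy member, 0.15 e. The remaining ring carbon shows C1 with a charge of -0.10 e at the transition state of the methyl member and C1 with a charge of -0.12 e at the transition state of the methoxy member.

Where the step ends, the reaction energy in electronic energy between the separate, relaxed molecules of the two sides at ωB97M-V/def2-TZVP//B3LYP-D3(BJ)/def2-SVP in the gas phase for the methyl member, -40.4 kcal/mol, is lower than that for the methoxy member, -37.5 kcal/mol. Last comes the pair of barriers from the method behind the geometries: the barrier in electronic energy above the separated molecules at B3LYP-D3(BJ)/def2-SVP in the gas phase for the methoxy member, 11.0 kcal/mol, is lower than that for the methyl member, 14.4 kcal/mol.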